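Look at the six-membered ring on the left of this reaction and read off what stands on it: `CN(C)C(=O)[C:3]1=[C:7](C(F)(F)F)[CH2:9][O:8][C:1](=O)[CH2:4]1>>CN(C)C(=O)[C:3]([C:7](C(F)(F)F)=[CH2:9])=[CH2:4].O=[C:1]=[O:8]`. C3 carries the dimethylamide group, C7 carries the trifluoromethyl group, and a double bond joins these two ring carbons. Next to C3 sits C4, a methylene group that links it to C1, the carbonyl carbon. Next to C7 sits C9, another methylene group, and C9 is bonded to the ring oxygen O8. O8 is in turn bonded to C1, so C1, its carbonyl oxygen and O8 make up an ester group built into the ring.

What leaves? Look at the right side. C1 departs with both of its oxygens as carbon dioxide, and you are left with an open chain of four carbons, C4, C3, C7 and C9, with the two substituents on the two inner carbons. Which bonds must go? Two ring bonds break, C4-C1 and C9-O8, and each of them starts at a methylene carbon bonded directly to one end of the ring double bond.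

How do you keep track of the electrons? Draw arrows, and they run round the ring in one loop of three pairs. C4-C1 breaks and C4-C3 rises to a double bond. C3-C7 drops to a single bond and C7-C9 rises to a double bond. C9-O8 breaks and O8-C1 rises to a double bond. You now have a diene with two methylene ends, and its substituted carbons C3 and C7 are joined by a single bond.

How high is the barrier to all this? Each number in a solvent rests on single points at the gas-phase geometries, in electronic energy at B3LYP-D3(BJ)/def2-SVP, and is set against the gas phase; the barrier is counted from the minimum at the reactant end of the path; up to 0.5 kcal/mol counts as about the same. The calculation gives this step a barrier of 43.1 kcal/mol in the gas phase. In the conductor-like model acetonitrile lowers the barrier by 2.4 kcal/mol and toluene lowers it by 1.0 kcal/mol. In SMD acetonitrile lowers the barrier by 1.7 kcal/mol and toluene lowers it by 0.2 kcal/mol: the second counts as about the same as in the gas phase. For toluene SMD leaves the barrier 0.8 kcal/mol above the conductor-like model's, the larger of the two gaps between the models. Charges are IAO charges. The labelled atoms are the ring atoms C1, C3, C4, C7, C9 and O8 as drawn: at them C4-C1 and C9-O8 break, C4-C3, C7-C9 and O8-C1 rise to double bonds, and C3-C7 drops to a single bond. At the transition state the labelled atoms bear 0.23 e more charge, signs aside, than at the reactant end of the path. In every 100 steps computed alike whose labelled atoms bear over 0.10 e more charge, signs aside, at the transition state, acetonitrile in the conductor-like model lowers the barrier in 62, raises it in 17 and leaves it about the same in 21: this step belongs to the 62 with the lower barrier; in SMD acetonitrile lowers this step's barrier.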